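Which bonds have to be made and broken in `C[N:9]1[C:5](=[O:2])[C:3](=[O:7])[C:6](Cl)=[C:8]1Oc1ccccc1>>C/[N:9]=[C:8](\Oc1ccccc1)[C:6](Cl)=[C:3]=[O:7].[C-:5]#[O+:2]`? N9-C5 and C5-C3 break, and no new bond joins atoms that stand apart in the reactant.

The step drawn here, read from left to right, is a loss of carbon monoxide from a pyrrole-2,3-dione to an imidoylketene.

The reactant is a five-membered ring of one nitrogen and four carbons, read round as N9, C5, C3, C6, C8 and back to N9. C5 and C3 are neighbours in this ring, and each is a carbonyl carbon: C5 carries O2 and C3 carries O7. N9 bears a methyl group and is bonded to C5 on one side and to C8 on the other. C8 bears a phenoxy group, joined through its oxygen atom, and is bonded to C6 by a double bond. C6 bears a chlorine atom and is the ring neighbour of C3.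

The two bonds that break both end at C5. That carbon departs with O2, and the pair leaves as carbon monoxide. With N9-C5 and C5-C3 gone, the ring is open, and one molecule has become two. The remaining ring atoms form an open chain that runs from N9 through C8 and C6 to C3, and it ends at O7.

The substituents stay where they are drawn: the methyl group on N9, the phenoxy group on C8, the chlorine atom on C6. Next to the breaking bonds, then, stand a methyl group directly on N9, a phenoxy group on the neighbour of N9, and a chlorine atom on the neighbour of C3.

Within the chain the drawn bonds are redistributed. N9-C8 rises to a double bond, and C8 now carries a carbon-nitrogen double bond as well as its phenoxy group. C6-C8 drops to a single bond. C3-C6 rises to a double bond, and C3 stands between two double bonds, one to C6 and one to O7, which is the ketene unit of the product. In the small product, C5-O2, a double bond in the reactant, is drawn as a triple bond, with a formal negative charge on C5 and a formal positive charge on O2.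

Counted from the minimum at the reactant end of the path, the energies are electronic, at B3LYP-D3(BJ)/def2-SVP in the gas phase; how far a bond has come is measured by the share made of its change in Wiberg bond order from end to end of the path. The barrier comes to 46.6 kcal/mol, the reaction energy to +37.9 kcal/mol. The saddle point has N9-C5 at 2.17 Å (bond order 0.26) and C5-C3 at 2.24 Å (bond order 0.25). 74%: so far, on the mean, the two breaking bonds have come at the saddle point; over 227 steps of the class, computed alike, the median is 74%, and the middle eight tenths run from 71% to 77%: this step lies inside that span. Of these steps the half with a reaction energy of +38.0 kcal/mol or under has its saddle points at a median of 73%, the other half at 76%: in this class the bonds have come less far at the saddle points of the less uphill steps; this step is of the less uphill half. Its class beside two others computed alike, in the order of their median reaction energies; each gives that median and the median of how far the bonds have come at the saddle points: an uncatalysed four-centre hydrosilylation of a carbonyl group, 44 steps: -36.5 kcal/mol, 42%; a [2+2] cycloaddition of a ketene with an alkene to a cyclobutanone, 53 steps: -28.4 kcal/mol, 41%; this step's class, 227 steps: +38.0 kcal/mol, 74%. In this step's class the bonds have come within 3 points of the class's median in eight of ten or more of the steps: so much to allow for on a next step of the class; less far the less uphill that next step is. This step's reaction energy is better taken from ωB97M-V/def2-TZVP, which on the same geometries gives +30.0 kcal/mol. At ωB97M-V/def2-TZVP the median reaction energy for this step's class would be about +29 kcal/mol in place of +38.0 kcal/mol.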